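The question is which bonds change between the labelled atoms in `N#C[C@@H:4]1[C:2](=O)[CH:7]=[C:5]1c1ccoc1>>N#C/[CH:4]=[C:5](\c1ccoc1)[CH:7]=[C:2]=O`, and what barrier the calculation gives for this step.

C4 carries the cyano group and one hydrogen, and it is a stereocentre as drawn. C5 carries a furan ring, attached through a ring carbon that is not bonded to the ring oxygen. C7 carries one hydrogen, and C2 carries the carbonyl oxygen. The step drawn here, read from left to right, is an electrocyclic ring opening of a cyclobutenone to a vinylketene.

The reactant `N#C[C@@H:4]1[C:2](=O)[CH:7]=[C:5]1c1ccoc1` is a ring of four carbon atoms, joined in the sequence C2, C4, C5, C7 and back to C2. The ketone carbon C2 stands between C4 and C7, and the ring double bond joins C7 to C5. The furan ring therefore stands on an alkene carbon, and the cyano group stands on the saturated ring carbon next to it. C4 lies between the ketone carbon and the carbon bearing the furan ring.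

The C2-C4 bond breaks, and the ring is lost with it. C5-C4 rises to a double bond, C7-C5 drops to a single bond, and C2-C7 rises to a double bond. These three changes are changes of order in bonds already present, and no bond forms between atoms that were apart.

The product `N#C/[CH:4]=[C:5](/[CH:7]=[C:2]=O)c1ccoc1` is an open chain. C2 is now the central carbon of the ketene, double-bonded to C7 and to its oxygen. C4 is an alkene carbon bearing the cyano group and one hydrogen, and it is no longer a stereocentre. C5 bears the furan ring, and as drawn the cyano group and the furan ring stand on the same side of the C5-C4 double bond.

Both barriers are electronic energies in the gas phase, counted from the minimum at the reactant end of the path, on geometries from B3LYP-D3(BJ)/def2-SVP. This step's barrier reads 20.3 kcal/mol at M06-2X/def2-TZVP and 21.1 kcal/mol at ωB97M-V/def2-TZVP, a move by +0.8 kcal/mol. Over 95 steps of the class, computed alike, that change has a median of +1.0 kcal/mol; its middle eight tenths run from +0.6 kcal/mol to +1.5 kcal/mol: this step lies inside that span. A next step of this class computed alike: its barrier at M06-2X/def2-TZVP plus the class's median, give or take 0.5 kcal/mol, is what to expect at ωB97M-V/def2-TZVP: it held in eight of ten or more of these steps. On this step itself 20.3 kcal/mol with the median added gives 21.3 kcal/mol, 0.2 kcal/mol from the 21.1 kcal/mol at ωB97M-V/def2-TZVP: within that allowance; taken as it is, the barrier at M06-2X/def2-TZVP misses that at ωB97M-V/def2-TZVP by 0.8 kcal/mol; this step is one of the 95 steps counted.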